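The question is how high the barrier stands for each of the two orientations in which `[N-]=[N+]=O` can add across the ring double bond of `CCOC(=O)C1=CCCCC1`.

Start with the atoms as drawn. In `CCOC(=O)[C:1]1=[CH:3]CCCC1` the double bond joins C1 and C3 inside a six-membered ring. C1 carries the ethoxycarbonyl group, C3 carries one hydrogen, and each of the two carbons also has a ring methylene group as a neighbour. The carbonyl carbon of the ester group is bonded directly to C1, so the two alkene carbons are not alike. The partner `[N-:7]=[N+:5]=[O:6]` is a chain of three atoms, with a formally positive N5 at the centre, a formally negative N7 at one end and O6 at the other. Each new bond joins an end of the chain to an alkene carbon, so only two pairings exist.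

On the path with the ethoxycarbonyl-bearing carbon at nitrogen, `[N-:7]=[N+:5]=[O:6].CCOC(=O)[C:1]1=[CH:3]CCCC1>>CCOC(=O)[C@:1]12CCCC[C@H:3]1[O:6][N:5]=[N:7]2`, O6-C3 and N7-C1 form. On the path with the ethoxycarbonyl-bearing carbon at oxygen, `[N-:7]=[N+:5]=[O:6].CCOC(=O)[C:1]1=[CH:3]CCCC1>>CCOC(=O)[C@@:1]12CCCC[C@@H:3]1[N:7]=[N:5][O:6]2`, O6-C1 and N7-C3 form. On either path a ring of five atoms closes, C1-C3 drops to a single bond and O6-N5 drops to a single bond.

The forecaster reasoned, probably mistakenly since the oxygen is usually taken as the nucleophilic end of nitrous oxide, that N7 would be the end that most readily gives electron density to the alkene. It reasoned that the conjugated ester group should make C3 the carbon open to attack by that end. The forecaster thought that negative charge arriving at C1 would pass into the ester group. The forecaster argued that the small oxygen would suit the ester-bearing carbon, and that N7 would reach the methine carbon C3 more freely. On the forecaster's premise about the donating end, N7 at C1 should push electron density against the polarisation of that carbon and raise the barrier. The forecaster expected that the path with the ethoxycarbonyl-bearing carbon at oxygen would have the lower barrier.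

The level is ωB97M-V/def2-TZVP//B3LYP-D3(BJ)/def2-SVP in the gas phase, the energies are given in electronic energy and a barrier is counted from the separated molecules, unless something else is named. On the two barriers, the blind forecast that the ethoxycarbonyl-bearing carbon at oxygen path would have the lower barrier does not hold: the barrier in electronic energy above the separated molecules at ωB97M-V/def2-TZVP//B3LYP-D3(BJ)/def2-SVP in the gas phase on the ethoxycarbonyl-bearing carbon at oxygen path, 30.5 kcal/mol, and that on the ethoxycarbonyl-bearing carbon at nitrogen path, 29.6 kcal/mol, are about the same.

Next come the saddle points themselves. By bond order is meant the Wiberg bond order in the IAO basis, by charge the IAO charge, at B3LYP-D3(BJ)/def2-SVP. Both carry the ester group s-cis, with its carbonyl oxygen on the same side of its bond to C1 as the double bond. The forming ring of five atoms has lengths of 1.98 Å for O6-C3 and 2.06 Å for N7-C1 at the transition state of the ethoxycarbonyl-bearing carbon at nitrogen path. Its counterpart on the rival path has lengths of 2.12 Å for O6-C1 and 1.92 Å for N7-C3 at the transition state of the ethoxycarbonyl-bearing carbon at oxygen path. At the transition state of the ethoxycarbonyl-bearing carbon at oxygen path, O6-C1 is less advanced than N7-C3. Along the reaction coordinate, the transition state is central in both paths.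

Now the alkene carbons. One saddle point carries 0.02 e on C1 at the transition state of the ethoxycarbonyl-bearing carbon at oxygen path and -0.10 e on C3. The other carries -0.05 e on C1 at the transition state of the ethoxycarbonyl-bearing carbon at nitrogen path and -0.03 e on C3. At the two ends of the chain, the two paths are about the same in the charge on O6 and the charge on N7, all at the transition state.

The paths end in the fused rings `CCOC(=O)[C@]12CCCC[C@H]1ON=N2` and `CCOC(=O)[C@@]12CCCC[C@@H]1N=NO2`. The reaction energy in electronic energy between the separate, relaxed molecules of the two sides at ωB97M-V/def2-TZVP//B3LYP-D3(BJ)/def2-SVP in the gas phase on the ethoxycarbonyl-bearing carbon at oxygen path, -7.9 kcal/mol, and that on the ethoxycarbonyl-bearing carbon at nitrogen path, -8.2 kcal/mol, are about the same.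

The answer to the question can now be stated. The barrier in electronic energy above the separated molecules at ωB97M-V/def2-TZVP//B3LYP-D3(BJ)/def2-SVP in the gas phase of the ethoxycarbonyl-bearing carbon at nitrogen path and that of the ethoxycarbonyl-bearing carbon at oxygen path lie 0.9 kcal/mol apart, which counts as about the same. The ethoxycarbonyl-bearing carbon at nitrogen path and the ethoxycarbonyl-bearing carbon at oxygen path lie too close to name a winner. A further comparison comes from the level of the geometries: the barrier in electronic energy above the separated molecules at B3LYP-D3(BJ)/def2-SVP in the gas phase on the ethoxycarbonyl-bearing carbon at oxygen path, 25.3 kcal/mol, and that on the ethoxycarbonyl-bearing carbon at nitrogen path, 24.9 kcal/mol, are about the same.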